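`C[C:6](=[O:8])[N:7](c1cccc(C#N)c1)[SiH3:5]`

Notes on the silyl move, for later. Start with what sits where. N7 carries three things: the silyl group with Si5, the carbonyl carbon C6, and an aryl ring with a cyano group meta to N7. C6 bears a methyl group and is double-bonded to O8. So Si5 and O8 are linked through N7 and C6.

As drawn: `C[C:6](=[O:8])[N:7](c1cccc(C#N)c1)[SiH3:5]>>C/[C:6]([O:8][SiH3:5])=[N:7]\c1cccc(C#N)c1`

As drawn, from left to right, this step is a 1,3-shift of a silyl group from nitrogen to oxygen.

Reading the two sides, Si5-O8 forms and Si5-N7 breaks. N7-C6 rises to a double bond and C6-O8 drops to a single bond.

From these structures the forecaster reasoned that silicon would expand its coordination readily. It expected the silicon-oxygen interaction to develop ahead of the rupture of the silicon-nitrogen bond. The forecaster pictured silicon as hypervalent for a moment, with nitrogen departing only then. That should give a single-staged path with one saddle point and no hidden intermediate. The forecaster reasoned that the preference of silicon for oxygen should leave the two ends close in energy and put the transition state near the middle of the path. The forecaster judged that the silicon-nitrogen rupture would cost energy even with assistance, and it expected the cyano-bearing ring to bring the barrier down somewhat.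

Now the path itself, with two conventions to fix. Unless the sentence names something else, read every energy as electronic energy at B3LYP-D3(BJ)/def2-SVP in the gas phase and every barrier as measured from the minimum at the reactant end of the path. The bond orders are of Wiberg's kind, in the IAO basis.

Start with Si5 and its two neighbours, O8 and N7. 25% into the stretch of the path in which the bonds change, the electronic energy at B3LYP-D3(BJ)/def2-SVP in the gas phase stands at 7.0 kcal/mol above the minimum at the reactant end of the path; Si5-O8 is 2.12 Å long (bond order 0.25), Si5-N7 is 1.91 Å long (0.65).

Where does the transition state lie? 44% of the stretch of the path in which the bonds change lies before the transition state. The blind forecast that the transition state would be central holds: the two forming and breaking bonds have made 52% of their change in bond order at the transition state, on average: by that measure (under 40% early, over 60% late) it is central; where it lies on the way, in per cent of the stretch, is another measure.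

Do Si5-O8 and Si5-N7 change together or one after the other? Si5-O8 reaches half of its change at 39% of the stretch of the path in which the bonds change, and Si5-N7 reaches half of its change at 47% of that stretch. The blind forecast that Si5-O8 would change before Si5-N7 along the path has the numbers leaning for it: they put Si5-O8 ahead, though not by enough on every measure for a firm call.

How high is the climb? The calculation has a 10.2 kcal/mol barrier at ωB97M-V/def2-TZVP//B3LYP-D3(BJ)/def2-SVP in the gas phase, in electronic energy, above the minimum at the reactant end of the path. Beside it stands an 11.8 kcal/mol barrier at B3LYP-D3(BJ)/def2-SVP in the gas phase, in electronic energy, above the minimum at the reactant end of the path. The blind forecast of 24.0 kcal/mol for the barrier in electronic energy above the minimum at the reactant end of the path at B3LYP-D3(BJ)/def2-SVP in the gas phase was 12.2 kcal/mol too high.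

On the shape of the profile, the blind forecast that the path would run in one stage holds: the path runs in one stage.

Then back to Si5, O8 and N7 for the last look. 100% into the stretch of the path in which the bonds change, the electronic energy at B3LYP-D3(BJ)/def2-SVP in the gas phase stands at 3.4 kcal/mol above the minimum at the reactant end of the path; Si5-O8 is 1.74 Å long (bond order 0.70), Si5-N7 is 2.57 Å long (0.11). Over the whole path the calculation finds a 1.6 kcal/mol reaction energy at B3LYP-D3(BJ)/def2-SVP in the gas phase, in electronic energy, between the minima at the two ends of the path.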